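The first thought on seeing `[CH2:7]=[N+:3]=[N-:5].CC(=O)c1ccc([C:4]#[C:6]C)cc1>>CC(=O)c1ccc([C:4]2=[C:6](C)[N:5]=[N:3][CH2:7]2)cc1` concerns the bonds that have to appear. C7-C4 forms and N5-C6 forms, and a ring of five atoms closes. The step drawn here, read from left to right, is a 1,3-dipolar cycloaddition of a diazo compound to an alkyne. Partner A is `[CH2:7]=[N+:3]=[N-:5]`, which bears N3, N5 and C7, and partner B is `C[C:6]#[C:4]c1ccc(C(C)=O)cc1`, which bears C4 and C6. In partner A, C7 is the methylene carbon, bonded to N3, and N5 is the terminal nitrogen. In partner B, the triple bond joins C4 and C6. C4 carries the benzene ring with the acetyl group in the para position, and C6 carries a methyl group. In the drawn product, C7-N3 drops to a single bond, and the ring holds a double bond between C4 and C6.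

The forecaster pictured C7 as the nucleophilic end of the dipole. The forecaster reasoned that this end should attack the more electrophilic alkyne carbon. The forecaster thought that the aryl unit with its acetyl group would stabilise the forming bond at C4. The forecaster assumed that the methyl group on C6 would slow the nitrogen end. For the height of the barrier, the forecaster argued that bending the linear alkyne would be costly. The dipole should be reluctant toward an unactivated triple bond. The acetyl group in the para position should lower the lowest empty orbital of the alkyne. The forecaster assumed that part of the entropy loss would be paid in the complex already. From these points the forecaster inferred a figure for the barrier above the complex. The forecaster expected the two forming bonds to differ in length at the transition state. C7-C4 should be the shorter one, since there the more nucleophilic end should meet C4, which the forecaster mistook for the more activated carbon (the acetylphenyl group in fact makes the far carbon, C6, the more electrophilic). N5-C6 should be the longer one. The forecaster pictured reactants still mostly intact and an alkyne only partly bent, and it concluded that the transition state would be early.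

The calculation locates a saddle point with a single imaginary frequency of 460i cm-1, and the path runs in one stage. Its structure has a C7-C4 distance of 2.25 Å at the transition state; the forecast of 2.22 Å for C7-C4 is 0.03 Å shorter than the calculated value and counts as a hit. On the nitrogen side the optimised structure has an N5-C6 distance of 2.28 Å; the forecast of 2.55 Å for N5-C6 is 0.27 Å longer than the calculated value. The path ends with a C7-C4 distance of 1.50 Å at the product end of the path and an N5-C6 distance of 1.43 Å.

By bond order is meant the Wiberg bond order in the IAO basis, by charge the IAO charge, at B3LYP-D3(BJ)/def2-SVP. How far have the bonds come at the saddle point? The bond order of C7-C4 at the transition state, 0.30, and that of N5-C6, 0.27, are about the same. C7-C4 has covered 29% of the way to its product bond order at the transition state, and N5-C6 has covered 24% of the way to its product bond order. The bonds already present in the partners stand at a C7-N3 bond order of 1.34, a C4-C6 bond order of 2.44 and an N3-N5 bond order of 2.28. C7-C4 makes up 62% of the stretching of the two forming bonds in the imaginary mode, and N5-C6 makes up 38% of the stretching of the two forming bonds in the imaginary mode. Across the partners, partner A has given up 0.10 e of charge at the transition state, and partner B has taken up 0.10 e of charge at the transition state. The atom C7 carries a charge of -0.41 e on C7 at the reactant end of the path and a charge of -0.28 e on C7 at the transition state. On average the two forming bonds stand at 27% of their change in bond order, and the structure has a synchronicity of 0.91 at the transition state. As to the look of the saddle point, the blind forecast that the transition state would be early holds: this is an early transition state.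

The energies come next. Energies are given in free energy (harmonic, 1 M) at B3LYP-D3(BJ)/def2-TZVP//B3LYP-D3(BJ)/def2-SVP in the gas phase and a barrier is counted from the complex of the two partners, unless something else is named. The step comes with a -32.7 kcal/mol reaction energy at B3LYP-D3(BJ)/def2-TZVP//B3LYP-D3(BJ)/def2-SVP in the gas phase, in free energy (harmonic, 1 M), between the minima at the two ends of the path. For the medium, going from the gas phase to the SMD (solvation model based on density) continuum model of acetonitrile at B3LYP-D3(BJ)/def2-SVP, in electronic energy, moves the barrier, counted from the complex of the two partners, by 0.5 kcal/mol: the two values count as about the same. Going from the gas phase to the SMD (solvation model based on density) continuum model of toluene at B3LYP-D3(BJ)/def2-SVP, in electronic energy, moves the barrier, counted from the complex of the two partners, by 0.3 kcal/mol: the two values count as about the same. For the height of the climb itself, keeping the structures of the saddle point and of the minima on both sides as B3LYP-D3(BJ)/def2-SVP gave them, the barrier in free energy (harmonic, 1 M) above the complex of the two partners in the gas phase is 26.5 kcal/mol at B3LYP-D3(BJ)/def2-SVP, 24.9 kcal/mol at B3LYP-D3(BJ)/6-31G(d), 25.4 kcal/mol at PBE0-D3(BJ)/def2-SVP, 25.9 kcal/mol at PBE0-D3(BJ)/def2-TZVP and 27.4 kcal/mol at B3LYP-D3(BJ)/def2-TZVP. The blind forecast of 24.0 kcal/mol for the barrier in free energy (harmonic, 1 M) above the complex of the two partners at B3LYP-D3(BJ)/def2-TZVP//B3LYP-D3(BJ)/def2-SVP in the gas phase lies 3.4 kcal/mol under the calculated value. For steps of this kind the more reliable ωB97M-V/def2-TZVP puts the reaction energy about 8 kcal/mol lower than B3LYP-D3(BJ)/def2-TZVP does, which would make it about -41 kcal/mol in free energy for this step.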